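Bonds to break in `COC(=O)[C:1]1=[C:9](C(OC)OC)[C@H:2]2O[C@@H:5]1[CH:4]=[CH:8]2>>COC(=O)[C:1]#[C:9]C(OC)OC.o1[cH:2][cH:8][cH:4][cH:5]1`: C2-C9 and C5-C1.

As drawn, from left to right, this step is a retro-Diels-Alder loss of an alkyne from a 7-oxanorbornadiene to a furan.

No new bond forms anywhere in the step; every other change is a change of bond order inside one of the two fragments.

Start with the reactant on the left, a bicycle. C2 and C5 are the bridgeheads, each with one hydrogen and each bonded to the unlabelled bridging oxygen. Two bridges of two carbons each connect them: C9 and C1, joined by a double bond, and C8 and C4, joined by another double bond. Ring sizes as drawn: C1, C9, C2, C8, C4 and C5 make a six-membered carbon ring, and the oxygen with C2, C8, C4 and C5 makes a five-membered ring. That five-membered ring is the piece that comes off as the furan.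

Now what sits at the reacting atoms. C1 carries a methyl ester group, attached through its carbonyl carbon. C9 carries a dimethoxymethyl group, a single carbon with one hydrogen and two methoxy groups. Neither C1 nor C9 has a hydrogen of its own. The two ends of the departing unit therefore differ, and the two breaking bonds differ with them as drawn: C5-C1 runs to the carbon with the ester group, C2-C9 to the carbon with the dimethoxymethyl group. On the other side, C8 and C4 carry one hydrogen each and nothing else, and they stand next to the bridgeheads C2 and C5. All the substituents leave with the alkyne fragment, and all four carbons of the furan carry only hydrogen.

Then the bookkeeping of the orders. Each bridgehead gives up one carbon neighbour. C1-C9 rises to a triple bond, with the ester group and the dimethoxymethyl group at its two ends. On the furan side, written with alternating bonds, C2-C8 rises to a double bond, C4-C5 rises to a double bond, and C8-C4 drops to a single bond. The bridging oxygen ends up as the ring oxygen, with its two carbon-oxygen bonds in place throughout. One molecule goes in, two come out.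

How far a bond has come means the share that it has made of its change in Wiberg bond order between the path's two ends; energies are electronic, at B3LYP-D3(BJ)/def2-SVP, in the gas phase, counted from the minimum at the reactant end of the path.

The barrier comes to 32.9 kcal/mol, the reaction energy to +12.7 kcal/mol.

The saddle point has C2-C9 at 2.13 Å (bond order 0.39) and C5-C1 at 2.17 Å (bond order 0.36).

There the two breaking bonds have come 61% of their way on the mean; in its class, 90 steps computed alike, the median is 60% and eight of ten lie between 59% and 62%: this step lies at the upper edge of that span, within a point of its end.

Halved at the median of their reaction energies, +11.2 kcal/mol, these steps show a median of 60% at the saddle points of the less uphill half and of 61% in the other half: within a point of each other: in this class the two halves do not part; this step is of the more uphill half.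

Three classes computed alike, in the order of their median reaction energies, each with that median and with the median of how far the bonds have come at its saddle points: a 1,3-dipolar cycloaddition of an azomethine ylide to an alkyne, 123 steps: -67.2 kcal/mol, 21%; a [2+2] cycloaddition of two ketenes to a 4-alkylidene beta-lactone (the diketene type), 251 steps: -30.8 kcal/mol, 33%; this step's class, 90 steps: +11.2 kcal/mol, 60%.

A next step of this step's class has 2 points to allow for around the class's median: eight of ten or more of its steps keep within that.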